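`C[CH2:8][OH:4].Fc1cc(F)cc([C:3](C(F)F)=[O:2])c1>>C[CH:8]=[O:4].Fc1cc(F)cc([C@H:3](C(F)F)[OH:2])c1`

`C[CH2:8][OH:4].COc1ccccc1[C:3](C(F)F)=[O:2]>>C[CH:8]=[O:4].COc1ccccc1[C@H:3](C(F)F)[OH:2]`

Each of the two reactions drawn here, read from left to right, is an uncatalysed transfer of two hydrogens from an alcohol to a carbonyl group.

Same in both the 3,5-difluorophenyl member and the 2-methoxyphenyl member: one partner is ethanol, with H4 on O4, and with H8 and the methyl group on C8. The other partner is an aryl ketone: its carbonyl carbon C3 is double-bonded to O2 and carries a difluoromethyl group. Bond changes, noted once for both members: H8-C3 forms and H4-O2 forms, while H8-C8 breaks and O4-H4 breaks. C8-O4 rises to a double bond, and C3-O2 drops to a single bond.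

The one thing that differs is the aryl ring on C3. This ring is bonded directly to a reacting atom, the carbon that gains H8. In the 3,5-difluorophenyl member the ring has two fluorines, each on a ring carbon meta to the one bonded to C3. In the 2-methoxyphenyl member it has one methoxy group, on the ring carbon right next to the one bonded to C3. Neither the fluorines nor the methoxy group is bonded to a reacting atom; they sit further off, out on the ring.

Products: ethanol ends up as acetaldehyde in both members. The ketone ends up as a secondary alcohol, with C3 bearing the former H8, the hydroxyl oxygen O2, the difluoromethyl group and the aryl ring.

Either member's barrier starts from the separated molecules; every barrier below is an electronic energy at B3LYP-D3(BJ)/def2-SVP; the energies in both media rest on the geometries optimised in the gas phase; a gap is called only where it is larger than 1.0 kcal/mol.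

In the gas phase the calculation gives 17.3 kcal/mol for the 3,5-difluorophenyl member and 15.9 kcal/mol for the 2-methoxyphenyl member: the 2-methoxyphenyl member has the lower barrier, by 1.4 kcal/mol.

For the 3,5-difluorophenyl member the barrier in a conductor-like polarizable continuum model of acetonitrile is 18.9 kcal/mol, for the 2-methoxyphenyl member it is 19.7 kcal/mol, a gap of 0.8 kcal/mol: too close to call.

Going from the gas phase to the conductor-like model of acetonitrile, the barrier of the 3,5-difluorophenyl member moves by +1.6 kcal/mol, that of the 2-methoxyphenyl member by +3.8 kcal/mol; the gap, the 2-methoxyphenyl member's barrier less the 3,5-difluorophenyl member's, goes from -1.4 kcal/mol to +0.8 kcal/mol: a move of 2.2 kcal/mol.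

For the 271 pairs counted in this class, which 267 reactions make up, a barrier's move has a median size of 2.4 kcal/mol, a gap's move one of 0.4 kcal/mol, and eight of ten gaps move by no more than 0.9 kcal/mol; where the gap is called in the gas phase, in 163 pairs, the order holds in the conductor-like model of acetonitrile in 133, turns in none and is too close to call in 30; the class's count takes in this pair too.

With a further pair of the class in view, the gap in the conductor-like model of acetonitrile is estimated as the gap in the gas phase, plus or minus 0.9 kcal/mol in eight cases of ten; a barrier by itself moves by 2.4 kcal/mol in the median, at least twice as far as a gap (0.4 kcal/mol); what is counted is what the change of medium does to a pair's gap, not the error of the continuum model.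

With 2.2 kcal/mol, the move of this pair's gap lies beyond the allowance of 0.9 kcal/mol; the 2-methoxyphenyl member has the lower barrier in the gas phase; in the conductor-like model of acetonitrile the two are too close to call.

How often such an estimate holds was counted on some computed cases of the class; for further cases it may hold less often.

Outside that comparison, on the same geometries, the more reliable ωB97M-V/def2-TZVP gives gas-phase barriers of 26.2 kcal/mol for the 3,5-difluorophenyl member and 24.6 kcal/mol for the 2-methoxyphenyl member.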